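What can be read off the drawings before any energy is asked for? In `[CH2:4]=[N+:1]([O-:7])C(C)(C)C` the nitrogen N1 carries a tert-butyl group, a formal positive charge, the negatively charged oxygen O7 and the methylene carbon C4. In `[CH:3]#[C:8]OC` the carbon C8 bears a methoxy group, while C3 is the terminal carbon with one hydrogen. C4-C3 forms and O7-C8 forms, so a ring closes, giving `COC1=CCN(C(C)(C)C)O1`. At the transition state the reacting atoms form a ring of five atoms.

How high should the climb be? The forecaster reasoned that the linear alkyne would have to bend on the way up. It thought that the methoxy group would help by bringing the alkyne's donor orbital closer to the acceptor orbital of the other partner. The forecaster judged that two electron-rich partners would be mismatched, so the climb was expected to stay moderate. For the energy released, the forecaster argued that two sigma bonds would replace two pi bonds. It reasoned that the remaining double bond would be stabilised as an enol ether, so a strongly exothermic step was expected.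

What must be fixed before a number means anything? The convention: unless something else is named, an energy here is an electronic energy at ωB97M-V/def2-TZVP on geometries from B3LYP-D3(BJ)/def2-SVP in the gas phase, and a barrier is counted from the separated molecules. With that settled, the saddle point stands at a barrier of 10.9 kcal/mol in electronic energy above the separated molecules at ωB97M-V/def2-TZVP//B3LYP-D3(BJ)/def2-SVP in the gas phase. The blind forecast of 14.0 kcal/mol for the barrier in electronic energy above the separated molecules at ωB97M-V/def2-TZVP//B3LYP-D3(BJ)/def2-SVP in the gas phase lies 3.1 kcal/mol over the calculated value. On the product side, the blind forecast of -44.0 kcal/mol for the reaction energy in electronic energy between the separate, relaxed molecules of the two sides at ωB97M-V/def2-TZVP//B3LYP-D3(BJ)/def2-SVP in the gas phase lies 15.2 kcal/mol over the calculated value.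

What do other levels give on the same geometries? Side by side, the barrier in electronic energy above the separated molecules in the gas phase, always with the saddle point and the minima on both sides as optimised at B3LYP-D3(BJ)/def2-SVP, comes to 5.7 kcal/mol at B3LYP-D3(BJ)/def2-SVP, 4.9 kcal/mol at B3LYP-D3(BJ)/6-31G(d), 10.4 kcal/mol at B3LYP-D3(BJ)/def2-TZVP, 10.5 kcal/mol at M06-2X/6-311+G(d,p) and 10.9 kcal/mol at ωB97M-V/def2-TZVP. Taken against the level of the geometry, set against B3LYP-D3(BJ)/def2-SVP, B3LYP-D3(BJ)/6-31G(d)//B3LYP-D3(BJ)/def2-SVP moves the barrier, counted from the separated molecules, by 0.8 kcal/mol, which counts as about the same, both in electronic energy in the gas phase. With the triple-zeta basis, set against B3LYP-D3(BJ)/def2-SVP, B3LYP-D3(BJ)/def2-TZVP//B3LYP-D3(BJ)/def2-SVP raises the barrier, counted from the separated molecules, by 4.7 kcal/mol, both in electronic energy in the gas phase. For the other functional, set against B3LYP-D3(BJ)/def2-SVP, M06-2X/6-311+G(d,p)//B3LYP-D3(BJ)/def2-SVP raises the barrier, counted from the separated molecules, by 4.7 kcal/mol, both in electronic energy in the gas phase.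

What does a surrounding medium do to the same saddle point? For toluene, going from the gas phase to a conductor-like polarizable continuum model of toluene at B3LYP-D3(BJ)/def2-SVP, in electronic energy, raises the barrier, counted from the separated molecules, by 2.4 kcal/mol. In the second model of that solvent, going from the gas phase to the SMD (solvation model based on density) continuum model of toluene at B3LYP-D3(BJ)/def2-SVP, in electronic energy, raises the barrier, counted from the separated molecules, by 1.5 kcal/mol. For acetonitrile, going from the gas phase to a conductor-like polarizable continuum model of acetonitrile at B3LYP-D3(BJ)/def2-SVP, in electronic energy, raises the barrier, counted from the separated molecules, by 4.3 kcal/mol. Finally, going from the gas phase to the SMD (solvation model based on density) continuum model of acetonitrile at B3LYP-D3(BJ)/def2-SVP, in electronic energy, raises the barrier, counted from the separated molecules, by 3.0 kcal/mol.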